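On seeing `C(OC([C@@H]1[C@]2([C@@H](CC1)C(C)C)CC(=O)[C:2](=[CH2:6])[C@H](C2)OC(=O)C)=O)C.C[N:5]([CH2:1])C>>C[N:5](C)[CH2:1][CH2:6][C:2]1C(C[C@@]2(C[C@@H]1OC(=O)C)[C@H](C(C)C)CC[C@@H]2C(OCC)=O)=O`, the forecaster reasoned that the nitrogen lone pair beside C1 should make the dimethylaminomethyl radical strongly nucleophilic. What happens here is an addition of a carbon radical at the methylene end of an alkene that bears a carbonyl group. As drawn, C6 is the methylene carbon of the substrate and is doubly bonded to the ring carbon C2, which carries the ring ketone on one side and the acetate-bearing carbon on the other. The new bond C6-C1 forms, C6-C2 becomes single, and the product carries its unpaired electron on C2.

The forecaster expected a very good polarity match between the high-lying singly occupied orbital of the radical and the low-lying antibonding orbital of the alkene. It reasoned that charge should flow from the radical to the acceptor in the transition state. The forecaster thought that C6 should be open to attack because it bears no substituents. The forecaster judged that the distant groups should only slightly bias the approach. The forecaster argued that trading a pi bond for a sigma bond should make the step clearly exothermic, even with the stabilisation of the alpha-amino radical given up. An exothermic step of this kind should have an early transition state with a long forming bond. On the electronic surface the climb should be very small. The forecaster assumed that the loss of translational and rotational entropy should mostly be counted in the associated partners. The forecaster pictured soft modes of those partners stiffening at the transition state, and that stiffening should add to the free energy barrier.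

As for the calculation, counting starts at the complex of the two partners, in gas-phase free energy (298 K, 1 atm, Grimme's treatment of low modes). The source of the energies and structures is OrbMol v2, which is a neural network potential. The climb appears as a barrier that comes to 3.4 kcal/mol. The blind guess of 5.0 kcal/mol for the barrier came out 1.6 kcal/mol too high. The step has a reaction energy of -17.0 kcal/mol between the minima at either end. One arrangement and conformer of the partners was followed, and a lower one is not ruled out.

Now the geometry. The two reactants show C6-C2 measuring 1.33 Å at the start of the path and N5-C1 measuring 1.37 Å at the reactant end. The product shows a C6-C2 separation of 1.48 Å in the path's last minimum, N5-C1 measuring 1.45 Å at the end of the path and C6-C1 measuring 1.56 Å in the path's last minimum. The saddle point shows C6-C2 of length 1.34 Å in the transition state and N5-C1 measuring 1.36 Å at the saddle point. Between the two partners the same structure has C6-C1 at 2.62 Å at the saddle point. The guess of 2.40 Å for C6-C1 turned out 0.22 Å too short. The potential mimics ωB97M-V with def2-TZVPD.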